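`CC(C)(C)[CH:9]=[N+:2]=[N-:8].CC(=O)[C:4]#[CH:3]`

How far along its path does the saddle point of this step lie, and how does that compare with other steps of its kind?

Begin with the ring of atoms in which the bonds change: at the saddle point it holds five atoms, C9, N2, N8, C3 and C4. They come from two molecules, and the whole reaction as drawn is `CC(C)(C)[CH:9]=[N+:2]=[N-:8].CC(=O)[C:4]#[CH:3]>>CC(=O)[C:4]1=[CH:3][N:8]=[N:2][C@H:9]1C(C)(C)C`. As drawn, from left to right, this step is a 1,3-dipolar cycloaddition of a diazo compound to an alkyne.

Take the two molecules one at a time. The diazo compound `CC(C)(C)[CH:9]=[N+:2]=[N-:8]` has a chain of three atoms, C9, N2 and N8. C9 is a carbon that bears one hydrogen and a tert-butyl group, and it is drawn with a double bond to N2. N2 carries the formal positive charge, and the end atom N8 carries the formal negative charge. The alkyne `CC(=O)[C:4]#[CH:3]` offers its triple bond between C3 and C4. C3 is the terminal carbon, with one hydrogen on it. C4 bears an acetyl group, whose carbonyl carbon is bonded directly to C4.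

Now look at how the two molecules join. Two bonds form. C9-C4 is the new bond from the carbon end of the diazo chain to the acetyl-bearing carbon of the alkyne. N8-C3 is the new bond from the nitrogen end of the chain to the terminal carbon of the alkyne. These two bonds close the chain and the alkyne carbons into one ring, `CC(=O)[C:4]1=[CH:3][N:8]=[N:2][C@H:9]1C(C)(C)C`. No bond between the reacting atoms breaks. C9-N2 drops to a single bond, and C4-C3, drawn triple in the alkyne, stands as a double bond in the product. N2 and N8 are drawn with a double bond between them on each side of the arrow, and the product carries no formal charges.

Look next at what stands on the ring. C9 has four single bonds: to N2, to C4, to its hydrogen and to the tert-butyl group, and it is drawn with a defined configuration. C4 keeps the acetyl group, and C3 keeps its hydrogen. The tert-butyl group and the acetyl group therefore stand on neighbouring ring atoms, C9 and C4.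

Counted from the complex of the two partners, the energies are electronic, at B3LYP-D3(BJ)/def2-SVP in the gas phase; how far a bond has come is measured by the share made of its change in Wiberg bond order from end to end of the path. 12.5 kcal/mol is the barrier, -49.1 kcal/mol the reaction energy. At the saddle point C9-C4 measures 2.38 Å (bond order 0.25) and N8-C3 measures 2.14 Å (bond order 0.33). At the saddle point the two forming bonds have come 26% of their way on the mean; its class, 233 steps computed alike, has a median of 27%, with eight of ten from 23% to 30%: this step lies inside that span. Up to a reaction energy of -44.0 kcal/mol, their median, these steps make up the more downhill half, with saddle points at a median of 25%; the other half at 28%: in this class the bonds have come less far at the saddle points of the more downhill steps; this step is of the more downhill half. Beside two other classes computed alike, from the most downhill on, each with its median reaction energy and the median of how far the bonds have come at its saddle points: this step's own class, 233 steps: -44.0 kcal/mol, 27%; 68 steps of the kind a [2+2] cycloaddition of two ketenes to a cyclobutane-1,3-dione: -27.8 kcal/mol, 39%; 45 steps of the kind a loss of dihydrogen from a cyclohexa-1,4-diene to an arene: -3.4 kcal/mol, 47%. On a next step of this step's class allow for 4 points to either side of the class's median: eight of ten or more of its steps lie within that; less far the more downhill that next step is.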